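`CC(C)/[CH:6]=[S+:9]/[O-:1].CC(=O)OC[C:7]#[C:8]C`

Five atoms make up the ring in which the bonds change: C6, S9 and O1 on one partner, C7 and C8 on the other. Trust nothing about that ring until the drawing has been read: `CC(C)/[CH:6]=[S+:9]/[O-:1].CC(=O)OC[C:7]#[C:8]C>>CC(=O)OC[C:7]1=[C:8](C)[O:1][S:9][C@@H:6]1C(C)C`. As drawn, from left to right, this step is a 1,3-dipolar cycloaddition of a sulfine (a thiocarbonyl oxide) to an alkyne.

Now go through the drawing atom by atom. In the left partner, C6 carries one hydrogen and an isopropyl group and is double-bonded to S9. S9 carries the formal positive charge and is joined to O1, which carries the formal negative charge. In the right partner, C7 and C8 are the two ends of a triple bond. C7 bears a methylene group that leads to the ester group, and C8 bears a methyl group. On the product side a five-membered ring is drawn, running C6, C7, C8, O1, S9 and back to C6.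

What must change? Two bonds form, C6-C7 and O1-C8. C6-S9 drops to a single bond. C7-C8 is drawn as a triple bond on the left and as a double bond on the right. The formal charges on S9 and O1 no longer appear in the product, and every atom on the left stands on the right. A drawing gives connections and nothing else, so the rest has to come from the calculation.

Two conventions come ahead of any number. What follows is electronic energy at B3LYP-D3(BJ)/def2-SVP in the gas phase wherever nothing else is named, with each barrier counted from the complex of the two partners. Bond orders are Wiberg bond orders in the IAO basis.

Take the pair C6 and C7 and the pair O1 and C8. How far apart are they near the reactant end of the path? At 3% of the stretch of the path in which the bonds change the electronic energy at B3LYP-D3(BJ)/def2-SVP in the gas phase is 13.3 kcal/mol above the complex of the two partners, with C6-C7 at 2.66 Å (bond order 0.06), O1-C8 at 2.57 Å (0.06).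

Where does the transition state lie? The transition state comes at 38% of the stretch of the path in which the bonds change. Early or late, then? Judged by how far the bond changes have come, the transition state is early. And the saddle point itself, how high does it stand? The calculation returns a barrier of 21.0 kcal/mol in electronic energy above the complex of the two partners at B3LYP-D3(BJ)/def2-SVP in the gas phase, and beside it stands a barrier of 27.7 kcal/mol in electronic energy above the complex of the two partners at ωB97M-V/def2-TZVP//B3LYP-D3(BJ)/def2-SVP in the gas phase.

Beyond the saddle point, what do C6-C7 and O1-C8 show? At 51% of the stretch of the path in which the bonds change the electronic energy at B3LYP-D3(BJ)/def2-SVP in the gas phase is 18.2 kcal/mol above the complex of the two partners, with C6-C7 at 2.10 Å (bond order 0.53), O1-C8 at 2.03 Å (0.45). The point at 51% of that stretch is not the path's end: its energy stands 76.1 kcal/mol above the minimum at the product end of the path. The calculation assigns the step a -57.9 kcal/mol reaction energy in electronic energy between the minima at the two ends of the path at B3LYP-D3(BJ)/def2-SVP in the gas phase. Oxidised sulfur needs a larger basis than def2-SVP. B3LYP-D3(BJ)/def2-SVP puts this step's reaction energy too low: on the same geometries ωB97M-V/def2-TZVP gives -49.0 kcal/mol.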